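We start at the reactant end of the path and write the step on the board as drawn: `[CH:4]#[N+:5][S-:6].C[CH:7]=[O:1]>>C[C@@H:7]1[S:6][N:5]=[CH:4][O:1]1`. As drawn, from left to right, this step is a 1,3-dipolar cycloaddition of a nitrile sulfide to a carbonyl group.

On the left, C4 carries one hydrogen and a triple bond to N5. N5 bears a formal positive charge, and S6, at the end of that chain, bears a formal negative one. In the second partner, C7 carries a methyl group and one hydrogen and has a double bond to O1. On the right stands a ring of five atoms. Walking round it from C7, we meet S6, N5, C4 and O1, and the formal charges are gone.

Two bonds form: C4-O1 and S6-C7. C4 is the atom that takes O1, and S6 is the atom that takes C7. C4-N5 is drawn triple on the left and double on the right, and O1-C7 drops to a single bond. N5 stays joined to S6 across the arrow. In the ring, C7 has four different neighbours: the methyl group, a hydrogen, O1 and S6. C4 keeps its hydrogen, and it ends with N5 and O1 as its other neighbours. S6 ends with N5 and C7 as neighbours. O1 is bonded to C4 and C7 on the right.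

We agree on our terms here: energies are given in electronic energy at B3LYP-D3(BJ)/def2-SVP in the gas phase, unless something else is named, and a barrier is counted from the complex of the two partners. For the bonds, by bond order is meant the Wiberg bond order in the IAO basis. Along the path the bonds change in one stage.

Now we look at the two pairs of atoms that have to join, C4 with O1 and S6 with C7. 24% into the stretch of the path in which the bonds change, the electronic energy at B3LYP-D3(BJ)/def2-SVP in the gas phase stands at 8.2 kcal/mol above the complex of the two partners; C4-O1 is 2.18 Å long (bond order 0.14), S6-C7 is 2.76 Å long (0.18).

Where does the transition state lie? The transition state comes at 41% of the stretch of the path in which the bonds change.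

How high does it stand? The calculation finds a barrier in electronic energy above the complex of the two partners at B3LYP-D3(BJ)/def2-SVP in the gas phase that comes to 10.5 kcal/mol. Right beside it stands a barrier in electronic energy above the complex of the two partners at ωB97M-V/def2-TZVP//B3LYP-D3(BJ)/def2-SVP in the gas phase that comes to 12.0 kcal/mol.

How far have the two new bonds come at that point? The two forming bonds have made 31% of their change in bond order at the transition state, on average: by that measure (under 40% early, over 60% late) it is early; where it lies on the way, in per cent of the stretch, is another measure.

Then we read C4-O1 and S6-C7 again on the product side of the transition state. 76% into the stretch of the path in which the bonds change, the electronic energy at B3LYP-D3(BJ)/def2-SVP in the gas phase stands at 8.4 kcal/mol below the complex of the two partners; C4-O1 is 1.47 Å long (bond order 0.90), S6-C7 is 2.38 Å long (0.73). At 76% of that stretch the path is not yet at its end: the energy there lies 20.5 kcal/mol above the minimum at the product end of the path. Over the whole path, the calculation gives a reaction energy in electronic energy between the minima at the two ends of the path at B3LYP-D3(BJ)/def2-SVP in the gas phase that comes to -28.9 kcal/mol. On the same geometries the more reliable ωB97M-V/def2-TZVP gives this step a reaction energy of -36.6 kcal/mol.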